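What sits on the reacting atoms? The drawing answers that, and everything else has to wait for it: `C/[N+:9]([O-:6])=[CH:2]/C#N.CCC[C:5]#[N:3]>>CCC[C:5]1=[N:3][C@H:2](C#N)[N:9](C)[O:6]1`. In the molecule on the left, C2 carries a hydrogen and a cyano group and is double-bonded to N9. N9 carries a methyl group and O6, with a formal positive charge on N9 and a formal negative charge on O6. In the molecule on the right, C5 carries a propyl group and is triply bonded to N3. The cyano group on C2 stands unchanged on the product side, so the group that reacts is the one made of C5 and N3.

Two bonds form: C2-N3 and O6-C5. C2-N9 drops to a single bond. The link between N3 and C5 is drawn triple on the left and double on the right, inside a ring of five atoms. The step drawn here, read from left to right, is a 1,3-dipolar cycloaddition of a nitrone to a cyano group.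

Three things remain open. How high is the saddle point between these two sides? How much energy separates the sides themselves? And how far do those two numbers depend on the level that produces them?

At the saddle point the reacting atoms form a ring of five atoms. That saddle point and the minima on both sides were optimised at B3LYP-D3(BJ)/def2-SVP, and every other level named below is a single point on those structures. A number means nothing until its terms are stated. Unless something else is named, an energy here is an electronic energy at B3LYP-D3(BJ)/def2-SVP in the gas phase and a barrier is counted from the separated molecules.

How high, then, is the climb? The calculation places the saddle point at a barrier of 14.4 kcal/mol in electronic energy above the separated molecules at B3LYP-D3(BJ)/def2-SVP in the gas phase. And the two sides? Between them stands a reaction energy of -21.4 kcal/mol in electronic energy between the separate, relaxed molecules of the two sides at B3LYP-D3(BJ)/def2-SVP in the gas phase.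

Is that barrier tied to the basis set? With the same functional and a different basis set, the same structures yield a barrier of 13.8 kcal/mol in electronic energy above the separated molecules at B3LYP-D3(BJ)/6-31G(d)//B3LYP-D3(BJ)/def2-SVP in the gas phase. Set against B3LYP-D3(BJ)/def2-SVP, B3LYP-D3(BJ)/6-31G(d)//B3LYP-D3(BJ)/def2-SVP moves the barrier, counted from the separated molecules, by 0.6 kcal/mol: the two values count as about the same; both barriers are in electronic energy in the gas phase. For the two sides, the single points yield a reaction energy of -22.3 kcal/mol in electronic energy between the separate, relaxed molecules of the two sides at B3LYP-D3(BJ)/6-31G(d)//B3LYP-D3(BJ)/def2-SVP in the gas phase.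

Which barrier comes from the remaining level, with that basis set kept and a different functional? Single points on the same structures put the saddle point at a barrier of 14.2 kcal/mol in electronic energy above the separated molecules at M06-2X/6-31G(d)//B3LYP-D3(BJ)/def2-SVP in the gas phase. Set against B3LYP-D3(BJ)/def2-SVP, M06-2X/6-31G(d)//B3LYP-D3(BJ)/def2-SVP moves the barrier, counted from the separated molecules, by 0.2 kcal/mol: the two values count as about the same; both barriers are in electronic energy in the gas phase. For the two sides, the figure is a reaction energy of -28.9 kcal/mol in electronic energy between the separate, relaxed molecules of the two sides at M06-2X/6-31G(d)//B3LYP-D3(BJ)/def2-SVP in the gas phase. Outside that comparison, ωB97M-V/def2-TZVP, which benchmarks usually find more accurate, gives this step a reaction energy of -25.0 kcal/mol on the same geometries.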